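Let us put on the board what the forecaster could see, and what not. It had the two reactants, `O[C:4](O)=[CH2:5]` and `N#C[CH2:8][CH3:9]`, the two products, `N#C[CH:8]=[CH2:9]` and `O[CH:4](O)[CH3:5]`, and the list of bonds that change. It had no energy and no geometry from any calculation.

We read the drawing ourselves. C8 carries the cyano group and H8, and its neighbour C9 carries H9. C4 carries two hydroxyl groups and is drawn with a double bond to C5, a methylene end. Between the two pictures, H8-C8 breaks and H9-C9 breaks, while C4-H8 forms and C5-H9 forms. C8-C9 rises to a double bond, and C4-C5 drops to a single bond. Six atoms make up the ring of reacting atoms: C4, C5, H9, C9, C8 and H8.

Now the forecast. The forecaster pictured a double hydrogen transfer between two carbon frameworks. It reasoned that such a step should be costly, since two carbon-hydrogen bonds would be partly broken while two would be only partly made. It thought that no lone pair on a heteroatom would be there to relay either hydrogen. The forecaster argued that the cyano group should make H8 acidic and should steady negative character on C8, so that H8-C8 would be stretched beyond its normal length. The forecaster judged that H9 would leave a plain carbon for the unsubstituted C5, and it expected C5-H9 to be long and only partly formed. On the energies of the two sides, the forecaster reasoned that taking hydrogen from the nitrile should cost about what adding it to the other partner would repay. The forecaster concluded that the transition state should sit near the middle.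

Then we turn to the calculation, geometry at the top of the board. The saddle point shows 1.30 Å for C4-H8 and 1.45 Å for C5-H9 and 1.42 Å for H8-C8 and 1.31 Å for H9-C9 at the transition state. For the electronic side of that same picture we need a convention: charges are IAO charges and bond orders are Wiberg bond orders in the IAO basis, at B3LYP-D3(BJ)/def2-SVP on the data set's geometries. On the two bonds to H8: H8-C8 has made 56% of its change in bond order at the transition state, and C4-H8 has made 55% of its change in bond order. On the two bonds to H9: H9-C9 has made 44% of its change in bond order, and C5-H9 has made 43% of its change in bond order. Over the whole set, on average the four forming and breaking bonds stand at 49% of their change in bond order. The calculation also gives a synchronicity of 0.92 at the transition state. The two carbon-carbon bonds of the ring show a bond order of 1.27 for C8-C9 at the transition state and a bond order of 1.28 for C4-C5.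

How high is the saddle point? A word on bookkeeping: what follows is electronic energy at B3LYP-D3/TZVP in the gas phase wherever nothing else is named, with each barrier counted from the separate reactants, each as the data set optimised it on its own. The RGD1 data set gives the energies, at B3LYP-D3/TZVP; ours, on the set's geometries, are the bond orders and charges, at B3LYP-D3(BJ)/def2-SVP; the set assigned the saddle point to this reaction with a trained classifier, and it reports no path followed from it at a DFT level. The calculation gives a barrier of 46.2 kcal/mol in electronic energy at B3LYP-D3/TZVP in the gas phase (above the separate reactants, each as the data set optimised it on its own). For the balance of the two sides it gives a reaction energy in electronic energy at B3LYP-D3/TZVP in the gas phase (between the molecules of the two sides, each as the data set optimised it on its own) that comes to -0.4 kcal/mol. For the way back it gives a reverse barrier in electronic energy at B3LYP-D3/TZVP in the gas phase (above the separate products, each as the data set optimised it on its own) that comes to 46.6 kcal/mol.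

We go down the list item by item. On the height: the blind forecast of 47.0 kcal/mol for the barrier in electronic energy at B3LYP-D3/TZVP in the gas phase (above the separate reactants, each as the data set optimised it on its own) lies 0.8 kcal/mol over the calculated value and counts as a hit. On the breaking bond at the cyano-bearing carbon: the blind forecast of 1.38 Å for H8-C8 at the transition state is 0.04 Å shorter than the calculated value and counts as a hit. On the forming bond at the methylene end: the forecast of 1.48 Å for C5-H9 is 0.03 Å longer than the calculated value and counts as a hit. On the position of the saddle point: the blind forecast that the transition state would be central holds: this is a central transition state. A second calculation, at the more reliable ωB97M-V/def2-TZVP//B3LYP-D3(BJ)/def2-SVP and with each molecule at its lowest located minimum, gives this step a forward barrier of 59.2 kcal/mol and a reaction energy of +5.3 kcal/mol. In electronic energy the step is therefore uphill, not downhill.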